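`[CH2:1]=[N+:5]=[N-:9].C[C:6](CO)=[CH2:8]>>C[C@@:6]1(CO)[CH2:1][N:5]=[N:9][CH2:8]1`

`[CH2:1]=[N+:5]=[N-:9].C[C:6]([N+](=O)[O-])=[CH2:8]>>C[C@@:6]1([N+](=O)[O-])[CH2:1][N:5]=[N:9][CH2:8]1`

Each of the two reactions drawn here, read from left to right, is a 1,3-dipolar cycloaddition of a diazo compound to an alkene.

Both reactions share one diazo compound, diazomethane, a chain of three atoms: methylene carbon C1, central nitrogen N5, formally positive, and terminal nitrogen N9, formally negative. Its partner in both is an alkene whose terminal methylene carbon C8 is double-bonded to C6, and C6 bears a methyl group. The new bond C1-C6 forms between the methylene carbon of the diazo compound and the substituted alkene carbon; the new bond N9-C8 forms at the other end. As drawn, no bond breaks: C1-N5 drops to a single bond, and C6-C8 drops to a single bond. The one change lies on C6, an atom of the new bond C1-C6: the hydroxymethyl member carries a hydroxymethyl group there, the nitro member a nitro group, bound through nitrogen. Each product is a ring of five atoms, C6, C1, N5, N9 and C8, with a double bond between N5 and N9 and with C6 holding the methyl group and the varied group.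

One set of geometries, from B3LYP-D3(BJ)/def2-SVP, serves both levels; the numbers compared are electronic energies in the gas phase; gaps of 1.0 kcal/mol or less are left uncalled; the two barriers have the same kind of zero: the separated molecules.

The barriers at B3LYP-D3(BJ)/def2-SVP are 14.4 kcal/mol for the hydroxymethyl member and 9.6 kcal/mol for the nitro member; between the two lies a gap of 4.8 kcal/mol, the nitro member being the lower.

At ωB97M-V/def2-TZVP the barrier is 18.2 kcal/mol for the hydroxymethyl member and 13.1 kcal/mol for the nitro member; the gap is 5.1 kcal/mol, and the lower barrier is the nitro member's.

Going from B3LYP-D3(BJ)/def2-SVP to ωB97M-V/def2-TZVP, the barrier of the hydroxymethyl member moves by +3.8 kcal/mol, that of the nitro member by +3.5 kcal/mol; with its sign, as the nitro member's barrier less the hydroxymethyl member's, the gap reads -4.8 kcal/mol and then -5.1 kcal/mol: a move of 0.3 kcal/mol.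

Taking the counted pairs of the class together, 122 pairs of 139 reactions, barriers move by 3.6 kcal/mol in the median, gaps by 0.3 kcal/mol, each taken without its sign; in eight of ten pairs the gap moves by 0.6 kcal/mol at most; 102 of the pairs have a gap that is called at B3LYP-D3(BJ)/def2-SVP: at ωB97M-V/def2-TZVP the order is kept in 99 of these, turned round in none and too close to call in 3; this pair is one of those counted.

If a further pair of this class is in question, the gap at B3LYP-D3(BJ)/def2-SVP stands for the gap at ωB97M-V/def2-TZVP, give or take 0.6 kcal/mol in eight cases of ten; a barrier by itself moves by 3.6 kcal/mol in the median, at least twice as far as a gap (0.3 kcal/mol); the 0.6 kcal/mol comes from the spread of the gaps' moves and says nothing of the error of either level.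

Worked on this pair: a move of 0.3 kcal/mol, within the allowance of 0.6 kcal/mol; the order of the two holds, with the nitro member the lower at B3LYP-D3(BJ)/def2-SVP as at ωB97M-V/def2-TZVP.

How often such an estimate holds was counted on some computed cases of the class; for further cases it may hold less often.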